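`O=[C:5]1[CH2:1][C@H:8](c2ccncc2)[O:7]1>>O=[C:5]=[O:7].c1cc([CH:8]=[CH2:1])ccn1`

`CCC[C@H:8]1[CH2:1][C:5](=O)[O:7]1>>CCC[CH:8]=[CH2:1].O=[C:5]=[O:7]`

Read from left to right, both reactions drawn here are of one class: each is a loss of carbon dioxide from a beta-lactone ([2+2] cycloreversion to an alkene).

The two structures differ at one position: C8 carries a 4-pyridyl ring in the 4-pyridyl member and a straight propyl chain in the propyl member. The rest of the two reactants is identical. Each is a four-membered ring of C1, C5, O7 and C8, in which C5 is the carbonyl carbon, C1 a methylene carbon and O7 the ring oxygen. The pyridine ring is attached to C8 through the ring carbon opposite its nitrogen, and the propyl chain through its terminal carbon. In both reactions C1-C5 and C8-O7 break, and no new bond forms between separate atoms. C1-C8 rises to a double bond, and O7-C5 likewise rises to a double bond. The varied group stands directly on C8, a reacting atom that is an alkene carbon in the product. In both reactions C5, O7 and the carbonyl oxygen make up carbon dioxide. The second product of the 4-pyridyl member is a pyridine bearing a vinyl group, and that of the propyl member is a terminal alkene of five carbons.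

The two barriers have one kind of zero: the reactant at its lowest located minimum; no lower barrier is named where the two lie within 1.0 kcal/mol; both levels are asked on one set of geometries, optimised at B3LYP-D3(BJ)/def2-SVP; electronic energy and the gas phase hold for every barrier here.

At B3LYP-D3(BJ)/def2-SVP the calculation gives 35.2 kcal/mol for the 4-pyridyl member and 36.0 kcal/mol for the propyl member: the two lie 0.8 kcal/mol apart, too close to call.

The 4-pyridyl member's barrier stands at 42.0 kcal/mol and the propyl member's at 40.5 kcal/mol at ωB97M-V/def2-TZVP; between the two lies a gap of 1.5 kcal/mol, the propyl member being the lower.

With the change of level the 4-pyridyl member's barrier moves by +6.8 kcal/mol and the propyl member's by +4.5 kcal/mol: the gap (the propyl member's barrier less the 4-pyridyl member's) goes from +0.8 kcal/mol to -1.5 kcal/mol and so moves by 2.3 kcal/mol.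

Among 196 counted pairs that 106 reactions of the class form, 6.1 kcal/mol is the median size of a barrier's move and 0.8 kcal/mol that of a gap's; eight of ten gaps move by 2.0 kcal/mol or less; among the 151 pairs with a called gap at B3LYP-D3(BJ)/def2-SVP the order is the same at ωB97M-V/def2-TZVP for 119, the other way round for 4 and too close to call for 28; the count holds this pair too.

As for a further pair of this class, the gap at ωB97M-V/def2-TZVP is usually found within 2.0 kcal/mol of the gap at B3LYP-D3(BJ)/def2-SVP; against a gap's 0.8 kcal/mol, a barrier's own median move is 6.1 kcal/mol: twice as much or more; what is counted is how the change of level carries through a pair, not the error of either level.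

With 2.3 kcal/mol, the move of this pair's gap lies beyond the 2.0 kcal/mol that eight of ten keep; too close to call at B3LYP-D3(BJ)/def2-SVP, the pair's order is called at ωB97M-V/def2-TZVP: the propyl member has the lower barrier.

How often such an estimate holds was counted on some computed cases of the class; for further cases it may hold less often.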